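Look at the open chain before anything else, `C/[N:3]=[C:9](C)/[CH:7]=[CH:6]/C`. You see four reacting atoms in a row: N3, C9, C7 and C6. What sits on them? N3 carries a methyl group, C9 carries a methyl group, C7 carries only a hydrogen, and C6 carries a hydrogen and a methyl group. N3 is drawn with a double bond to C9, C9 with a single bond to C7, and C7 with a double bond to C6.

Now look at the product, `C[N:3]1[C:9](C)=[CH:7][CH:6]1C`. What is new? The two ends of the chain are joined, so a ring of four atoms is drawn, with the three methyl groups where they were. C6-N3 forms. C9-N3 drops to a single bond, C9-C7 rises to a double bond, and C7-C6 drops to a single bond. That is all one step, `C/[N:3]=[C:9](C)/[CH:7]=[CH:6]/C>>C[N:3]1[C:9](C)=[CH:7][CH:6]1C`, and at the saddle point the reacting atoms form a ring of four atoms.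

You can read that much from the drawings. What you cannot read from them is a height. How high is the barrier for closing this chain? And how does the number depend on the level at which you ask? The saddle point and the minima on both sides were optimised once, and every other level is a single point on those structures. Here is the convention you need: the level is B3LYP-D3(BJ)/def2-SVP in the gas phase and the energies are given in electronic energy, unless something else is named; a barrier is counted from the minimum at the reactant end of the path.

Start with the shifts, taking the other levels one by one. What happens if you keep the small basis set and leave off the dispersion term? The calculation finds that, in electronic energy in the gas phase, the change from B3LYP-D3(BJ)/def2-SVP to B3LYP/def2-SVP//B3LYP-D3(BJ)/def2-SVP moves the barrier, counted from the minimum at the reactant end of the path, by 0.4 kcal/mol, which counts as about the same. Next, what about the first of the two levels with the triple-zeta basis set? Here, in electronic energy in the gas phase, the change from B3LYP-D3(BJ)/def2-SVP to M06-2X/def2-TZVP//B3LYP-D3(BJ)/def2-SVP raises the barrier, counted from the minimum at the reactant end of the path, by 1.9 kcal/mol. And the last level? For that one, in electronic energy in the gas phase, the change from B3LYP-D3(BJ)/def2-SVP to ωB97M-V/def2-TZVP//B3LYP-D3(BJ)/def2-SVP moves the barrier, counted from the minimum at the reactant end of the path, by 0.4 kcal/mol, which counts as about the same.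

With the shifts in hand, you can ask for the heights themselves, in the same order of levels. For this ring closure, with the saddle point and the minima on both sides kept as optimised at B3LYP-D3(BJ)/def2-SVP, the barrier in electronic energy above the minimum at the reactant end of the path in the gas phase comes to 42.8 kcal/mol at B3LYP-D3(BJ)/def2-SVP, 43.2 kcal/mol at B3LYP/def2-SVP, 44.7 kcal/mol at M06-2X/def2-TZVP and 43.1 kcal/mol at ωB97M-V/def2-TZVP.

One question is left. Where does the ring stand against the open chain? At the geometry's own level the step has a 15.1 kcal/mol reaction energy in electronic energy between the minima at the two ends of the path at B3LYP-D3(BJ)/def2-SVP in the gas phase. The next level yields a 15.5 kcal/mol reaction energy in electronic energy between the minima at the two ends of the path at B3LYP/def2-SVP//B3LYP-D3(BJ)/def2-SVP in the gas phase. Then comes a 13.7 kcal/mol reaction energy in electronic energy between the minima at the two ends of the path at M06-2X/def2-TZVP//B3LYP-D3(BJ)/def2-SVP in the gas phase. The final entry is a 13.1 kcal/mol reaction energy in electronic energy between the minima at the two ends of the path at ωB97M-V/def2-TZVP//B3LYP-D3(BJ)/def2-SVP in the gas phase.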